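`[CH2:7]=[CH:6][CH:5]=[CH2:8].C[N:2]=[O:1]>>C[N:2]1[CH2:7][CH:6]=[CH:5][CH2:8][O:1]1`

`C/[CH:8]=[CH:5]/[CH:6]=[CH2:7].C[N:2]=[O:1]>>C[C@H:8]1[CH:5]=[CH:6][CH2:7][N:2](C)[O:1]1`

The two reactions drawn here belong to one class: read from left to right, each is a hetero-Diels-Alder reaction of a diene with a heterodienophile.

The single change between the two structures is on C8, an end carbon of the diene: in the hydrogen member C8 is a methylene end, and in the methyl member a methyl group replaces one of its two hydrogens. The group sits directly on a reacting atom, as C8 gains a bond. The partner in both members is nitrosomethane, with a methyl group on N2 and a double bond between N2 and O1. The diene is the chain C7, C6, C5, C8, with double bonds at C7-C6 and C5-C8. Two bonds form in both members: C7-N2 and C8-O1. N2-O1 drops to a single bond, C7-C6 drops to a single bond, C5-C8 drops to a single bond, and C6-C5 rises to a double bond. Each product is a six-membered ring with N2 and O1 side by side and a methyl group on N2. In the methyl member's product, C8 also carries the methyl group and is a stereocentre.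

A barrier means, for both members, the height above the separated molecules; the geometries come from B3LYP-D3(BJ)/def2-SVP for both levels; a gap is called only where it is larger than 1.0 kcal/mol; electronic energy and the gas phase hold for every barrier here. The members are compared by their exo transition states, and the endo ones are left out.

At B3LYP-D3(BJ)/def2-SVP the barrier is 11.6 kcal/mol for the hydrogen member and 10.4 kcal/mol for the methyl member: the methyl member has the lower one, by 1.2 kcal/mol.

The barriers at ωB97M-V/def2-TZVP are 21.9 kcal/mol for the hydrogen member and 20.3 kcal/mol for the methyl member; the methyl member's is the lower by 1.6 kcal/mol.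

Between B3LYP-D3(BJ)/def2-SVP and ωB97M-V/def2-TZVP the two barriers move by +10.3 kcal/mol (the hydrogen member) and +9.9 kcal/mol (the methyl member): the gap (the methyl member's barrier less the hydrogen member's) goes from -1.2 kcal/mol to -1.6 kcal/mol and so moves by 0.4 kcal/mol.

Over 509 counted pairs, made of 516 reactions of this class, a single barrier moves by a median of 5.1 kcal/mol, the gap of a pair by a median of 0.5 kcal/mol, signs left aside; eight of ten gaps keep within 0.9 kcal/mol; among the 357 pairs with a called gap at B3LYP-D3(BJ)/def2-SVP the order is the same at ωB97M-V/def2-TZVP for 331, the other way round for 1 and too close to call for 25; this pair is among those counted.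

When a further pair of the class is taken up, the gap at B3LYP-D3(BJ)/def2-SVP stands for the gap at ωB97M-V/def2-TZVP, give or take 0.9 kcal/mol in eight cases of ten; against a gap's 0.5 kcal/mol, a barrier's own median move is 5.1 kcal/mol: twice as much or more; the 0.9 kcal/mol comes from the spread of the gaps' moves and holds nothing of the error of either level.

Worked on this pair: a move of 0.4 kcal/mol, within the 0.9 kcal/mol that eight of ten keep; and the order stands: the lower barrier is the methyl member's at B3LYP-D3(BJ)/def2-SVP and at ωB97M-V/def2-TZVP.

How often such an estimate holds was counted on some computed cases of the class; for further cases it may hold less often.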